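In `CC[C:1](C)=[N+:9]=[N-:2]` the carbon C1 carries a methyl and an ethyl group and is joined through N9 to the terminal nitrogen N2; as drawn, N9 bears the positive and N2 the negative formal charge. In `[CH2:3]=[CH:5]CC#N` the double bond lies between the unsubstituted methylene end C3 and C5, and C5 holds a methylene group that ends in a cyano group. The labelled reaction is `CC[C:1](C)=[N+:9]=[N-:2].N#CC[CH:5]=[CH2:3]>>CC[C@@:1]1(C)[N:9]=[N:2][C@H:5](CC#N)[CH2:3]1`. Two bonds are made: C1-C3 forms and N2-C5 forms. C1-N9 drops to a single bond, and C3-C5 drops to a single bond. The product `CC[C@:1]1(C)[CH2:3][C@@H:5](CC#N)[N:2]=[N:9]1` is a five-membered ring with two stereocentres, one at C1 and one at C5. At the saddle point the reacting atoms form a ring of five atoms. The saddle point and the minima on both sides were optimised at B3LYP-D3(BJ)/def2-SVP in the gas phase; every other level is a single point on those geometries. How high is the barrier of this step, and how does the number differ among the levels? The convention comes before any number: unless something else is named, an energy here is an electronic energy at B3LYP-D3(BJ)/def2-SVP in the gas phase, and a barrier is counted from the separated molecules. The shifts are taken with the geometry's own level as the starting point, beginning with the levels that share part of its name. In electronic energy in the gas phase, the change from B3LYP-D3(BJ)/def2-SVP to B3LYP/6-31G(d)//B3LYP-D3(BJ)/def2-SVP raises the barrier, counted from the separated molecules, by 7.6 kcal/mol. In electronic energy in the gas phase, the change from B3LYP-D3(BJ)/def2-SVP to B3LYP-D3(BJ)/def2-TZVP//B3LYP-D3(BJ)/def2-SVP raises the barrier, counted from the separated molecules, by 2.8 kcal/mol. Two levels with another name come next, one basis set and then the other. In electronic energy in the gas phase, the change from B3LYP-D3(BJ)/def2-SVP to M06-2X/6-31G(d)//B3LYP-D3(BJ)/def2-SVP raises the barrier, counted from the separated molecules, by 1.4 kcal/mol. In electronic energy in the gas phase, the change from B3LYP-D3(BJ)/def2-SVP to M06-2X/6-311+G(d,p)//B3LYP-D3(BJ)/def2-SVP raises the barrier, counted from the separated molecules, by 2.5 kcal/mol. One level remains, and it keeps the basis set of the optimisation. In electronic energy in the gas phase, the change from B3LYP-D3(BJ)/def2-SVP to PBE0-D3(BJ)/def2-SVP//B3LYP-D3(BJ)/def2-SVP moves the barrier, counted from the separated molecules, by 0.5 kcal/mol, which counts as about the same. The barriers themselves stand in the same sequence. For the optimisation's own level the result is a 4.8 kcal/mol barrier in electronic energy above the separated molecules at B3LYP-D3(BJ)/def2-SVP in the gas phase. The single points then yield a 12.4 kcal/mol barrier in electronic energy above the separated molecules at B3LYP/6-31G(d)//B3LYP-D3(BJ)/def2-SVP in the gas phase and a 7.6 kcal/mol barrier in electronic energy above the separated molecules at B3LYP-D3(BJ)/def2-TZVP//B3LYP-D3(BJ)/def2-SVP in the gas phase. The next pair comes out as a 6.2 kcal/mol barrier in electronic energy above the separated molecules at M06-2X/6-31G(d)//B3LYP-D3(BJ)/def2-SVP in the gas phase and a 7.3 kcal/mol barrier in electronic energy above the separated molecules at M06-2X/6-311+G(d,p)//B3LYP-D3(BJ)/def2-SVP in the gas phase. The remaining single point has a 4.3 kcal/mol barrier in electronic energy above the separated molecules at PBE0-D3(BJ)/def2-SVP//B3LYP-D3(BJ)/def2-SVP in the gas phase.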